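In the reaction as drawn, `[N-:3]=[N+:1]=[O:8].CCOC[C:5]#[CH:2]>>CCOC[c:5]1[o:8][n:1][n:3][cH:2]1`, the alkyne has two different ends. C5 bears the ethoxymethyl group, attached through its methylene carbon, and C2 bears a hydrogen and nothing else besides the triple bond to C5. The ether oxygen of that group stands one methylene carbon away from C5; it is an atom apart from O8 and takes no part in the bonds that change as drawn. In nitrous oxide the three atoms form a chain, N3, N1, O8, with N1 in the middle. N1 bears the formal positive charge, N3 bears the formal negative charge, and O8 is formally neutral. The two terminal atoms of that chain are the ones that take on a new bond.

As drawn, from left to right, this step is a 1,3-dipolar cycloaddition of nitrous oxide to an alkyne.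

Two bonds form: O8-C5 joins the oxygen end of the chain to the substituted carbon, and N3-C2 joins the nitrogen end to the carbon with the hydrogen. The drawn product closes a ring through O8, N1, N3, C2 and C5, with the ethoxymethyl group still on C5 and the hydrogen still on C2. Nothing else in the side chain changes its connections.

Throughout, energies are given in electronic energy at B3LYP-D3(BJ)/def2-SVP in the gas phase and a barrier is counted from the complex of the two partners, unless something else is named. For the bonds, the charges are IAO charges and the bond orders are of Wiberg's kind, in the IAO basis. The path runs in one stage. The atoms to look at along the path are O8 and C5 at one end of the chain, and N3 and C2 at the other. In the calculation, at 2% of the stretch of the path in which the bonds change, the electronic energy at B3LYP-D3(BJ)/def2-SVP in the gas phase is 16.0 kcal/mol above the complex of the two partners, with O8-C5 at 2.43 Å (bond order 0.06), N3-C2 at 2.37 Å (0.08).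

Where does the transition state lie? The transition state is reached at 32% of the stretch of the path in which the bonds change. How high does it stand? The climb comes out as a barrier of 25.8 kcal/mol at B3LYP-D3(BJ)/def2-SVP in the gas phase, in electronic energy, above the complex of the two partners. Beside it stands a barrier of 30.2 kcal/mol at ωB97M-V/def2-TZVP//B3LYP-D3(BJ)/def2-SVP in the gas phase, in electronic energy, above the complex of the two partners. How far have the two forming bonds come there? Early or late is judged here by the bond orders: on average the two forming bonds have come 27% of their way at the transition state (early under 40%, late over 60%), which makes it early; the place on the way, in per cent of the stretch, is a second measure. In the computed structure, O8-C5 and N3-C2 are the bonds to look at, and at 32% of the stretch of the path in which the bonds change, the electronic energy at B3LYP-D3(BJ)/def2-SVP in the gas phase is 25.8 kcal/mol above the complex of the two partners, with O8-C5 at 2.16 Å (bond order 0.27), N3-C2 at 2.01 Å (0.39).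

The point at 32% of that stretch is not the path's end: its energy stands 68.6 kcal/mol above the minimum at the product end of the path. For the whole step the calculation gives a -42.8 kcal/mol reaction energy at B3LYP-D3(BJ)/def2-SVP in the gas phase, in electronic energy, between the minima at the two ends of the path.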